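The forecaster could see the two drawn molecules, the product, the list of bonds that change, and the method to be used. It could not see a single energy, length or bond order. As to the names used below, partner A is `[H]/[N:6]=[C:2](\C)N`, which bears C2 and N6, and partner B is `N=[C:1]=[N:7][NH:5]N`, which bears C1, N5, N7 and H5. The whole step is `[H]/[N:6]=[C:2](\C)N.N=[C:1]=[N:7][NH:5]N>>[H]/N=[C:1](\[N:7]=[N:5]\N)[C:2](C)(N)[NH2:6]`. Read off the structures, C2-C1 forms, N6-H5 forms and N5-H5 breaks. The six reacting atoms C2, N6, H5, N5, N7 and C1 close a ring at the transition state. In the drawn structures C2-N6 and C1-N7 drop to single bonds and N7-N5 rises to a double bond. C2 carries a methyl group and an amino group throughout, and it ends with four single bonds in the product.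

The forecaster reasoned that C2 and C1 are both electrophilic carbons. It reasoned that the new carbon-carbon bond would therefore get no polar help and should depend on the cyclic overlap alone. The forecaster thought that the change of C2 from planar to tetrahedral would add to the cost. On the other side, the forecaster judged that C1 would accept a new bond willingly, and it thought that the hydrogen on N5 would be acidic enough to ease the shift. Weighing these points, it expected a high barrier for a thermal six-centre hydrogen transfer. The forecaster assumed that the step would come close to thermoneutral, so it expected a transition state in the middle of the path. The hydrogen should then be roughly shared between the two nitrogens, and the forecaster pictured the breaking bond as slightly shorter than the forming one.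

Now the calculation, geometry before energy. The saddle point shows lengths of 2.40 Å for C2-C1 and 1.11 Å for N6-H5 and 1.54 Å for N5-H5 at the transition state. For reference, the path starts with N5-H5 at 1.04 Å at the reactant end of the path and it ends with N6-H5 at 1.02 Å at the product end of the path. On the meaning of the next quantities, the charges are IAO charges and the bond orders are of Wiberg's kind, in the IAO basis. For the hydrogen, N6-H5 has made 68% of its change in bond order at the transition state, and N5-H5 has made 70% of its change in bond order. For the carbon-carbon bond, C2-C1 has made 19% of its change in bond order. Over all three, on average the three forming and breaking bonds stand at 52% of their change in bond order. As for the course of the reaction, the path runs in one stage.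

The energies need a convention: energies are given in electronic energy at B3LYP-D3(BJ)/def2-SVP in the gas phase, unless something else is named, and a barrier is counted from the separated molecules. The question of where the cost arises is answered by splitting the barrier between the partners: the 5.9 kcal/mol of electronic energy to distort partner A, the 62.7 kcal/mol of electronic energy to distort partner B and the electronic interaction energy of -57.8 kcal/mol between them add up to the barrier of 10.8 kcal/mol in electronic energy above the separated molecules at B3LYP-D3(BJ)/def2-SVP in the gas phase.

The verdicts come item by item. On the barrier: the blind forecast of 38.0 kcal/mol for the barrier in electronic energy above the separated molecules at B3LYP-D3(BJ)/def2-SVP in the gas phase came out 27.2 kcal/mol too high. On the place of the saddle point along the path: the blind forecast that the transition state would be central holds: this is a central transition state. On the forming bond to hydrogen: the blind forecast of 1.32 Å for N6-H5 at the transition state came out 0.21 Å too long. On the breaking bond to hydrogen: the forecast of 1.28 Å for N5-H5 came out 0.26 Å too short. For steps of this kind the more reliable ωB97M-V/def2-TZVP puts the barrier about 12 kcal/mol higher than B3LYP-D3(BJ)/def2-SVP does, which would make it about 23 kcal/mol for this step.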